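The cyclobutyl member: `O=[C:5]([CH:9]=[N+:2]=[N-:6])[CH2:3]CC1CCC1>>[N:6]#[N:2].O=[C:5]=[CH:9][CH2:3]CC1CCC1`. The 3-nitrophenyl member: `O=[N+]([O-])c1cccc(C[CH2:3][C:5](=O)[CH:9]=[N+:2]=[N-:6])c1>>[N:6]#[N:2].O=[N+]([O-])c1cccc(C[CH2:3][CH:9]=[C:5]=O)c1`. Each of the two reactions drawn here, read from left to right, is a Wolff rearrangement.

Both reactions start at the same reacting end, an alpha-diazo ketone. The carbonyl carbon C5 carries the oxygen, the diazo carbon C9 and the methylene carbon C3. C9 bears one hydrogen and is bonded to N2, the central nitrogen of the diazo unit, which has the positive formal charge; the terminal N6 has the negative one. The bond changes are the same in both members: C9-N2 breaks, C3-C5 breaks and C3-C9 forms. C3 and its chain thereby end up on C9, C5-C9 rises to a double bond, and N2-N6 rises to a triple bond. Each reaction gives two products. N2 and N6 leave as dinitrogen, and the other product is a ketene, in which C5 is double-bonded to its oxygen and to C9, while C9 holds one hydrogen and C3. The one group that is changed sits on the unlabelled methylene carbon bonded to C3: a cyclobutyl group in the cyclobutyl member, a 3-nitrophenyl group in the 3-nitrophenyl member. The first is a saturated ring of four carbons; the second is a benzene ring of six carbons with a nitro group meta to the chain. Neither group stands on an atom that gains or loses a bond, and one methylene carbon separates it from C3. Each group stays on that methylene carbon in the ketene.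

The barriers are given at B3LYP-D3(BJ)/def2-SVP, in the gas phase, all of them; at 1.0 kcal/mol or less a gap counts as too close to call; the geometries come from B3LYP-D3(BJ)/def2-SVP for both kinds of energy, the harmonic frequencies from the same level; the zero of both barriers is the reactant at its lowest located minimum; 298.15 K and 1 atm, ideal gas, are the conditions of the free energies. For the cyclobutyl member the barrier in electronic energy is 43.6 kcal/mol, for the 3-nitrophenyl member it is 44.1 kcal/mol, a gap of 0.5 kcal/mol: too close to call. The cyclobutyl member's barrier stands at 38.8 kcal/mol and the 3-nitrophenyl member's at 40.2 kcal/mol in free energy: the cyclobutyl member has the lower barrier, by 1.4 kcal/mol. The barriers move by -4.8 kcal/mol for the cyclobutyl member and by -3.9 kcal/mol for the 3-nitrophenyl member between electronic energy and free energy: the gap (the 3-nitrophenyl member's barrier less the cyclobutyl member's) goes from +0.5 kcal/mol to +1.4 kcal/mol and so moves by 0.9 kcal/mol. Across 65 counted pairs of 69 reactions in this class, a gap moves by 1.0 kcal/mol in the median where a barrier moves by 5.0 kcal/mol (sizes alone), and by 1.9 kcal/mol or less in eight pairs of ten; taken over the 24 pairs whose gap is called in electronic energy: the same order in free energy in 16, the other order in 1, too close to call in 7; this pair is one of those counted. If a further pair of this class is in question, the gap in electronic energy carries over to free energy as it is, within 1.9 kcal/mol in eight cases of ten; against a gap's 1.0 kcal/mol, a barrier's own median move is 5.0 kcal/mol: twice as much or more; what is counted is what the change of the kind of energy does to a pair's gap, not the error of the harmonic treatment. This pair's gap moves by 0.9 kcal/mol, within the allowance of 1.9 kcal/mol; in electronic energy the two are too close to call; in free energy the cyclobutyl member has the lower barrier.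

How often such an estimate holds was counted on some computed cases of the class; for further cases it may hold less often.

With the geometries unchanged, a better level, ωB97M-V/def2-TZVP, gives electronic barriers of 33.4 kcal/mol for the cyclobutyl member and 35.1 kcal/mol for the 3-nitrophenyl member. By those values the cyclobutyl member has the lower barrier.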